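We start at the reactant end of the path, with both partners on the whiteboard and the whole step written out beside them: `c1ccc([C:5]#[N+:8][CH2-:1])cc1.C[C:3]#[C:7]C=O>>C[C:3]1=[C:7](C=O)[C:5](c2ccccc2)=[N:8][CH2:1]1`. The step drawn here, read from left to right, is a 1,3-dipolar cycloaddition of a nitrile ylide to an alkyne.

Let us walk through the left side atom by atom. In the ylide, C5 carries the phenyl ring and a triple bond to N8. N8 bears the formal plus charge, and C1, a methylene end, bears the formal minus charge. In the alkyne, C3 carries the methyl group, C7 carries the aldehyde group, and a triple bond joins C3 to C7.

Now we look across the arrow. The molecule on the right holds a five-membered ring. Walking round it from C1, we pass C3, C7, C5 and N8, and then we are back at C1. Comparing the two sides, two bonds form: C1-C3 and C5-C7. Each of them joins one end of the ylide to one end of the alkyne. C3 and C7 are triply bonded on the left and doubly bonded on the right, and so are C5 and N8. The phenyl ring stays on C5, the methyl group stays on C3 and the aldehyde group stays on C7, and on the right the formal charges are gone.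

The drawing gives us the connections. The energy along the way and the timing of the two new bonds are what we want from the path, so two conventions go up in the corner of the board. What follows is electronic energy at B3LYP-D3(BJ)/def2-SVP in the gas phase, with each barrier counted from the complex of the two partners, wherever nothing else is named. The charges are IAO charges and the bond orders are of Wiberg's kind, in the IAO basis.

Where on the path does the transition state lie? The transition state lies at 20% of the stretch of the path in which the bonds change.

How high is it? The climb comes out as a barrier of 5.8 kcal/mol at B3LYP-D3(BJ)/def2-SVP in the gas phase, in electronic energy, above the complex of the two partners. Beside it we write a barrier of 7.3 kcal/mol at ωB97M-V/def2-TZVP//B3LYP-D3(BJ)/def2-SVP in the gas phase, in electronic energy, above the complex of the two partners.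

How far have the bond changes come at that saddle point? Judged by how far the bond changes have come at the transition state, 18% on average (under 40% early, over 60% late), the transition state is early; the per cent of the stretch says where it lies on the way, which is another measure.

Our eyes now go to C1-C3 and C5-C7 on the path: once 20% of the stretch of the path in which the bonds change lies behind, the electronic energy at B3LYP-D3(BJ)/def2-SVP in the gas phase has come to 5.8 kcal/mol above the complex of the two partners; C5-C7 measures 2.66 Å (bond order 0.11), C1-C3 measures 2.28 Å (0.27).

Do the two new bonds change together or one after the other? Along the path C1-C3 changes before C5-C7.

Where does each of the two reach the midpoint of its change? C1-C3 is half changed at 33% of the stretch of the path in which the bonds change, and C5-C7 is half changed at 65% of that stretch. Along the path the bonds change in one stage.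

We turn to C5-C7 and C1-C3 once more: once 99% of the stretch of the path in which the bonds change lies behind, the electronic energy at B3LYP-D3(BJ)/def2-SVP in the gas phase has come to 57.3 kcal/mol below the complex of the two partners; C5-C7 measures 1.66 Å (bond order 0.95), C1-C3 measures 1.51 Å (0.99).

At 99% of that stretch the path is not yet at its end: the energy there lies 27.4 kcal/mol above the minimum at the product end of the path. The calculation gives a -84.7 kcal/mol reaction energy at B3LYP-D3(BJ)/def2-SVP in the gas phase, in electronic energy, between the minima at the two ends of the path.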